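`C[CH2:6][CH2:7][C@@:3](N)(O)[CH:2]=O`

Four atoms, C2, C3, C7 and C6, make up the ring in which the bonds change at the saddle point of this step: `C[CH2:6][CH2:7][C@@:3](N)(O)[CH:2]=O>>N[C:3](O)=[CH2:7].C[CH2:6][CH:2]=O`. A carbon-carbon bond forms, two carbon-carbon bonds break and a carbon-carbon single bond becomes a double bond: this pattern the step shares with the other members of its class, steps that start from one molecule, all from two public data sets, all recomputed at one level. Of a structure only the changing bonds, and which of them have an atom in common, decide on membership; 10 non-hydrogen atoms is the largest member's size.

The reactant is one molecule, an aldehyde with an unbranched chain of five carbons. The aldehyde carbon C2 stands at one end of the chain, with one hydrogen and a double bond to oxygen. Its neighbour C3 is a stereocentre, and its four substituents are an amino group, a hydroxyl group, C2 and C7. C7 is a methylene carbon between C3 and C6. C6 is a second methylene carbon, and it carries the methyl group at the far end of the chain. Four bonds among these atoms change in the one step. C3-C2 breaks and C7-C6 breaks, C6-C2 forms, and C3-C7 rises to a double bond. The chain is cut into two molecules. One is an enol, whose new double bond C3-C7 has a terminal methylene at C7, while C3 now bears the amino group and the hydroxyl group and is a stereocentre no longer. The other is propanal, whose new bond C6-C2 puts the aldehyde carbon on the methylene carbon that bears the methyl group.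

The two barriers told here count from the minimum at the reactant end of the path; in this class one molecule passes through the saddle point; all at B3LYP-D3(BJ)/def2-SVP in the gas phase, the geometries and harmonic frequencies too. No vibration is ever at rest; what all of them keep at absolute zero is the zero-point energy, and its change enters the barrier. For this step the calculation gives 88.0 kcal/mol in electronic energy and 85.3 kcal/mol with zero-point energy: its correction is -2.7 kcal/mol. Among 406 steps of this class the correction runs from -3.8 kcal/mol to -2.0 kcal/mol in four cases of five, with -2.8 kcal/mol as its median; the step told here lies inside that range. With 2.8 kcal/mol taken off, the electronic barrier met the barrier with zero-point energy within 1.0 kcal/mol in at least four of five counted steps; the same serves for a further step of the class. Checked on this step itself: 85.2 kcal/mol from the rule, 85.3 kcal/mol from the calculation, a distance of 0.1 kcal/mol, inside the margin.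

How often such an estimate holds was counted on some computed cases of the class; for further cases it may hold less often.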